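Bonds first, and here is the step: `[Rh+2:3]<-1<-2<-3<-4([O:4]C(=[O:5])C(C)(C)C)(<-[n:1]5c([nH]c(cc5-c5ccnc[cH:6]5)=O)CCc5ccccc5)<-[cH]5[cH]1[cH]2[cH]3[cH-]45>>[Rh+2:3]<-1<-2<-3<-4<-5(<-[O:4]=C([OH:5])C(C)(C)C)(<-[cH]6[cH]4[cH]1[cH]2[cH-]36)[c:6]1cnccc1-c1[n:1]5c([nH]c(c1)=O)CCc1ccccc1`. As drawn, Rh3-C6 and H6-O5 form, and C6-H6 breaks. The step is a carbon-hydrogen cleavage at rhodium in which a bound carboxylate takes the hydrogen. On the board we see a pyridine ring carrying C6, joined to a pyrimidinone ring whose N1 sits on Rh3, with a phenylethyl arm on the ring carbon beside N1. The energies and geometries are those of the neural network potential OrbMol v2. The ligands of Rh3 at the start include cyclopentadienyl and pivalate. O4 holds the metal while O5 hangs free. At the start C6 touches Rh3, though the drawing shows no bond. The complex is a singly charged cation, computed without a counterion.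

The forecast came first, from a forecaster who had seen the kind of step, the drawing and a short note on the start, and no number. It took the metal for a cationic half-sandwich holding pivalate by one arm through O4, with O5 free and basic, and it saw N1 steering rhodium toward the pyridine ring, with part of the cost of bringing in the arene already paid. The bare ring left the metal electrophilic and uncrowded, and the pyridine nitrogen made C6-H6 more acidic, which pointed to a proton shift from C6 to O5 inside an organised ring, at moderate cost. It judged the phenethyl arm to lie away from the reacting site, but it held that the contact at C6 and the tight hold of the gas-phase cation stabilised the starting minimum, and it declined to call the barrier very low. For the end it weighed a strong rhodium-aryl bond in a metallacycle and the acid still held through O4 against the lost ionic attraction, and it settled on a mildly downhill step. At the transition state it pictured the bond from Rh3 to C6 almost formed and C6-H6 well stretched, with the proton about midway to O5.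

Now we turn to the calculation. OrbMol v2 imitates ωB97M-V/def2-TZVPD; a small network taught at this level on like steps corrected its electronic energies. Electronic energies include no zero-point energy, while a hydrogen moves in this step. Opening the carboxylate chelate comes before this step and is not in the barrier. What does the climb cost? The zero is the starting form, with gas-phase electronic energy. We write down a 5.0 kcal/mol barrier. The barrier is that of a single starting conformer. For the barrier the guess stood at 13.0 kcal/mol, 8.0 kcal/mol too high. Now we compare the two minima. The second minimum sits 13.1 kcal/mol below the first, which leaves 18.1 kcal/mol for the reverse step. For the end minus the start the guess was -3.0 kcal/mol, 10.1 kcal/mol too high.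

Where does the metal stand along the way? At the start Rh3-C6 is 2.47 Å, at the transition state 2.19 Å, at the end 2.03 Å. For Rh3-C6 at the saddle the guess was 2.18 Å, 0.01 Å too short. And the hydrogen? At the start C6-H6 is 1.09 Å, at the transition state 1.28 Å. The guess of 1.36 Å for C6-H6 in the transition structure lay 0.08 Å too long. At the transition state H6-O5 is 1.38 Å, at the end 0.98 Å. The angle C6-H6-O5 is 167° in the transition structure. What does the carboxylate do at the metal? Rh3-O4 passes from 2.03 Å at the start to 2.06 Å at the saddle and to 2.14 Å at the end. And the ring we are building at rhodium? The angle N1-Rh3-C6 is 78° in the transition state and 79° at the end.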